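Which groups sit at the reacting atoms of this step, and which bonds are new on the product side?

Read the groups straight off the drawing: `[CH:7]#[N+:3][NH-:1].N#CC1=CC(=O)[CH:2]=[CH:4]C1=O>>N#CC1=CC(=O)[C@H:2]2[NH:1][N:3]=[CH:7][C@H:4]2C1=O`. The step drawn here, read from left to right, is a 1,3-dipolar cycloaddition of a nitrile imine to an alkene.

The molecule on the left is a chain of three atoms. C7 carries one hydrogen and is triple-bonded to N3, which bears the formal positive charge. N1, at the other end of the chain, carries one hydrogen and the formal negative charge. Its partner is a six-membered carbon ring with two carbonyl groups and a cyano group. The reacting atoms of this ring are C2 and C4, the two ends of a ring double bond. Each of them carries one hydrogen and stands next to a carbonyl carbon. The carbonyl carbon beside C4 is also bonded to the ring carbon that bears the cyano group, and the one beside C2 is bonded to a ring carbon that bears a hydrogen.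

The right-hand side is one molecule with two fused rings. Two bonds form, C7-C4 and N1-C2, and C4-C2 drops to a single bond. C7-N3, triple on the left, is a double bond in the product. The new ring has five atoms: C2, N1, N3, C7 and C4. N1 and N3 carry no formal charge in the product, and C2 and C4 are drawn as stereocentres.

Electronic energies in the gas phase are used throughout; the two levels differ in how the energy is computed, not in the structures: the geometries are those of B3LYP-D3(BJ)/def2-SVP; a reaction energy is the difference between the separate, relaxed molecules of the two sides. The reaction energy of this step is -59.6 kcal/mol at M06-2X/def2-TZVP, -63.3 kcal/mol at ωB97M-V/def2-TZVP: the reaction energy shifts by -3.7 kcal/mol. Among the 323 steps counted for this class, the same change of level shifts the reaction energy by -3.4 kcal/mol in the median, by -4.1 kcal/mol to -2.9 kcal/mol in eight of ten; this step, one of those counted, lies inside that span. On a further step of the class, the class's rule gives that step's reaction energy at ωB97M-V/def2-TZVP as the one at M06-2X/def2-TZVP less 3.4 kcal/mol, allowing 0.7 kcal/mol, that span's farthest reach from its median; such a margin covers the move from one level to the other and says nothing of the error left at the second. Worked on this step, -59.6 kcal/mol less 3.4 kcal/mol makes -63.0 kcal/mol; at ωB97M-V/def2-TZVP the calculation gives -63.3 kcal/mol; the two values lie 0.3 kcal/mol apart, inside the margin.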